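Read from left to right, the reaction is drawn as `COC(=O)[N-:7]/[N+:4](C)=[N:2]/C.C[C:1]#[C:8]CC#N>>COC(=O)[N:7]1[N:4](C)[N:2](C)[C:8](CC#N)=[C:1]1C`.

As drawn, from left to right, this step is a 1,3-dipolar cycloaddition of an azimine to an alkyne.

The azimine is a chain of three nitrogen atoms, N7, N4 and N2, and each of the three bears one substituent. At one end, N7 carries a methoxycarbonyl group, an ester group joined through its carbonyl carbon, and a formal negative charge. The central atom N4 carries a methyl group and a formal positive charge. At the other end, N2 carries a methyl group and is drawn doubly bonded to N4. The two formal charges cancel, and the molecule is neutral overall. The alkyne is a nitrile, with its triple bond between C1 and C8. C1 bears a methyl group. C8 bears a cyanomethyl group, in which a methylene carbon stands between the triple bond and the cyano group. The two ends of the triple bond carry different substituents, and two pairings of the chain ends with the alkyne carbons can be drawn. The product as drawn has N2 joined to C8 and N7 joined to C1.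

Two new bonds form, N2-C8 and N7-C1. N2-N4 drops to a single bond, and C8-C1 drops from a triple to a double bond. Every atom of both reactants stays in the product. What is new in the product is a five-membered ring of three nitrogens and two carbons, free of formal charges. Its three nitrogens now have three single bonds each, and the ring's double bond lies between the two carbons, which keep their methyl and cyanomethyl groups.

Both barriers count from the separated molecules, at B3LYP-D3(BJ)/def2-SVP, with geometries and harmonic frequencies of that level, as ideal gases at 298.15 K and 1 atm each; in this class two molecules meet at the saddle point. Added here are the changes in zero-point energy and thermal enthalpy and the entropy term, which is minus the temperature times the change in entropy. In electronic energy 6.5 kcal/mol, in free energy 22.3 kcal/mol: this reaction's correction comes to +15.8 kcal/mol. The entropy term alone comes to +15.0 kcal/mol: at the saddle point two molecules move as one unit, and free motion has turned into vibration. In the 338 reactions counted for this class the median correction is +13.7 kcal/mol, four in five from +12.1 kcal/mol to +14.7 kcal/mol; here it lies over that range. Among these reactions a correction of +13.7 kcal/mol brought the electronic barrier to the one in free energy, within a margin of 1.6 kcal/mol, in at least four cases in five. Here: 20.2 kcal/mol by the sum, 22.3 kcal/mol by the calculation: 2.1 kcal/mol apart, outside the margin. On the same geometries the more reliable ωB97M-V/def2-TZVP gives this step an electronic barrier of 13.8 kcal/mol.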